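As drawn in `O=[S@:2]1[CH2:9][CH:7]=[CH:1][C@@H:8](c2ccc(Br)cc2)[O:5]1>>O=[S:2]=[O:5].Brc1ccc(/[CH:8]=[CH:1]/[CH:7]=[CH2:9])cc1`, C8 bears a para-bromophenyl group and one hydrogen and is bonded to O5, C9 is a methylene carbon bonded to S2, and S2 bears an exocyclic oxygen beside its ring neighbours O5 and C9. As drawn, from left to right, this step is a retro-hetero-Diels-Alder loss of sulfur dioxide from a sultine to a diene.

The reactant is a six-membered ring of S2, O5, C8, C1, C7 and C9. Its one carbon-carbon double bond is C7-C1, and C1 and C7 each bear one hydrogen. The four carbons C9, C7, C1 and C8 form a chain whose two ends are linked through sulfur: C9 directly and C8 by way of O5. Both S2 and C8 are stereocentres as drawn. No pair of atoms that is unbonded in the reactant becomes bonded in the products. Two bonds break, C9-S2 and C8-O5, and these are the two links that hold the sulfur unit in the ring. O5-S2 rises to a double bond, which gives sulfur dioxide with S2 double-bonded to both of its oxygens. In the carbon chain, C9-C7 rises to a double bond, C1-C8 rises to a double bond, and C7-C1 drops to a single bond. The open-chain diene now ends in a methylene carbon at C9, and its C1-C8 double bond is drawn trans and bears the para-bromophenyl group at C8. The aryl ring and its bromine stand outside the list of changing bonds. At the saddle point the reacting atoms form a ring of six atoms, and its shape is endo.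

Both barriers are electronic energies in the gas phase, counted from the reactant at its lowest located minimum, on geometries from B3LYP-D3(BJ)/def2-SVP. The barrier of this step: 16.4 kcal/mol at B3LYP-D3(BJ)/def2-SVP; 10.7 kcal/mol at B3LYP-D3(BJ)/def2-TZVP; the move, -5.7 kcal/mol. That move has a median of -4.6 kcal/mol in its class (82 steps computed alike) and runs from -5.3 kcal/mol to -3.2 kcal/mol in eight of ten: this step lies under the lower end of that span. For a next step of this class computed alike: add the class's median to the barrier at B3LYP-D3(BJ)/def2-SVP and allow for 1.4 kcal/mol: in eight of ten or more of these steps the sum lay that near the barrier at B3LYP-D3(BJ)/def2-TZVP. This step's own sum, 11.8 kcal/mol, misses its barrier at B3LYP-D3(BJ)/def2-TZVP by 1.1 kcal/mol: within the allowance; that allowance is the span's longer side: a step can lie beyond the nearer end of the span and within the allowance; taken as it is, the barrier at B3LYP-D3(BJ)/def2-SVP misses that at B3LYP-D3(BJ)/def2-TZVP by 5.7 kcal/mol; this step is one of the 82 steps counted.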